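The forecaster thought of the ring before anything else. I write the step down as drawn: `[cH:10]1[cH:4][n:9][n:5][cH:11][n:7]1.COC(=O)[C:3](OC(C)=O)=[CH2:8]>>COC(=O)[C@:3]1(OC(C)=O)[C@@H:4]2[CH:10]=[N:7][C@@H:11]([N:5]=[N:9]2)[CH2:8]1`. The step drawn here, read from left to right, is a Diels-Alder reaction of an azine with an alkene. Partner A is `[cH:10]1[cH:4][n:9][n:5][cH:11][n:7]1`, which bears C4, N5, N7, N9, C10 and C11, and partner B is `[CH2:8]=[C:3](OC(C)=O)C(=O)OC`, which bears C3 and C8.

I read the ring atom by atom. C10 is joined to C4, C4 to N9, N9 to N5, N5 to C11, C11 to N7, and N7 back to C10. That makes six ring atoms, three of them nitrogen. C11 stands between N5 and N7. C3 bears the ester group and the acetoxy group. C8 is the methylene end. Two bonds form: C4-C3 and C11-C8. So C4 and C11 end up joined through a new two-carbon bridge. In the product, N9-N5 and C10-N7 are drawn double, and C3-C8 drops to a single bond. That is the drawing. I commit to it and move on.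

The forecaster reasoned that the three ring nitrogens would pull density out of the ring carbons. It judged the ring to be the electron-accepting partner. The forecaster thought that the acetoxy oxygen would push density onto C8, and it reasoned that C8 would be the nucleophilic end. Since C11 would feel two neighbouring nitrogens, the forecaster mistook it for the most electrophilic ring carbon, which in this triazine is C10. The forecaster concluded that C11-C8 should be well advanced at the transition state. It expected C4-C3 to stay long, since it judged C4 a less activated ring carbon. The forecaster argued that the ring nitrogens and the alkene substituents should help the barrier, but it expected entropy and poor overlap on the long side to keep the barrier up. The forecaster concluded that the transition state should be early, since one bond would be barely begun and the other only partly formed.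

Now the calculation. Energy comes first. What follows is free energy (low modes after Grimme, 1 M) at ωB97M-V/def2-TZVP on geometries from B3LYP-D3(BJ)/def2-SVP in the gas phase wherever nothing else is named, with each barrier counted from the complex of the two partners. Next I want the free-energy barrier from each method. Keeping the structures of the saddle point and of the minima on both sides as B3LYP-D3(BJ)/def2-SVP gave them, the barrier in free energy (low modes after Grimme, 1 M) above the complex of the two partners in the gas phase is 27.8 kcal/mol at B3LYP-D3(BJ)/def2-SVP, 29.6 kcal/mol at B3LYP/6-31G(d), 28.7 kcal/mol at M06-2X/def2-TZVP, 31.3 kcal/mol at ωB97X-D/def2-TZVP and 28.9 kcal/mol at ωB97M-V/def2-TZVP. The blind forecast of 24.0 kcal/mol for the barrier in free energy (low modes after Grimme, 1 M) above the complex of the two partners at ωB97M-V/def2-TZVP//B3LYP-D3(BJ)/def2-SVP in the gas phase lies 4.9 kcal/mol under the calculated value.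

Now the other end of the path. The step closes with a reaction energy of -7.1 kcal/mol in free energy (low modes after Grimme, 1 M) between the minima at the two ends of the path at ωB97M-V/def2-TZVP//B3LYP-D3(BJ)/def2-SVP in the gas phase. The path has a single stage.

I go to the saddle point itself. The optimised structure has C11-C8 measuring 2.03 Å at the transition state. The forecast of 2.05 Å for C11-C8 is 0.02 Å longer than the calculated value and counts as a hit. For the other new bond the calculation has C4-C3 measuring 2.22 Å. The forecast of 2.60 Å for C4-C3 is 0.38 Å longer than the calculated value. In the product I find C11-C8 measuring 1.55 Å at the product end of the path and C4-C3 measuring 1.57 Å.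

One convention, then the last question. By bond order is meant the Wiberg bond order in the IAO basis, by charge the IAO charge, at B3LYP-D3(BJ)/def2-SVP. How far have the bonds come? The new bonds show C11-C8 with a bond order of 0.46 at the transition state and C4-C3 with a bond order of 0.34. In the ring I find N9-N5 with a bond order of 1.65 and C10-N7 with a bond order of 1.62. The alkene bond stands as C3-C8 with a bond order of 1.40. C11-C8 has covered 48% of the way to its product bond order, and C4-C3 has covered 36% of the way to its product bond order. On average the two forming bonds stand at 42% of their change in bond order. The blind forecast that the transition state would be early does not hold: the saddle point is central.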